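Which bonds have to be made and which have to be broken in this step: `C/[N:2]=[C:3](\c1ccc(-c2c(F)c(F)c(F)c(F)c2F)cc1)[N:4]=[N+:1]=[N-:6]>>C[n:2]1[c:3](-c2ccc(-c3c(F)c(F)c(F)c(F)c3F)cc2)[n:4][n:1][n:6]1`?

The step drawn here, read from left to right, is an azide-tetrazole ring closure.

Let us take the bonds by their labels. One new bond is needed, N2-N6, and it joins the imine nitrogen N2 to N6, the end nitrogen of the azide group. No bond has to be broken outright in the drawing. What disappears is one of the two links of a double bond: written with localised bonds, N2-C3 and N4-N1 each drop to a single bond and C3-N4 rises to a double bond.

Now the molecules. On the left stands an open chain built around C3, an imine carbon with its double bond to N2. N2 carries a methyl group. C3 carries the azide group through N4, and it also carries a phenyl ring. That phenyl ring bears a pentafluorophenyl group at the position opposite C3, and five of the six carbons of this outer ring each hold a fluorine. The azide group is a chain of three nitrogens, N4, N1 and N6, drawn with a positive formal charge on N1 and a negative one on N6.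

On the right stands a tetrazole, a five-membered ring of four nitrogens and one carbon, drawn with no formal charges. Its atoms are N2, C3, N4, N1 and N6. N6, whose only partner on the left is N1, now has N2 as its second ring neighbour.

Each reaction energy is taken between the reactant and the product, each at its lowest located minimum; the comparison is of electronic energies in the gas phase; the two levels differ in how the energy is computed, not in the structures: the geometries are those of B3LYP-D3(BJ)/def2-SVP. This step's reaction energy is -17.7 kcal/mol at B3LYP/def2-SVP and -18.0 kcal/mol at B3LYP-D3(BJ)/def2-SVP, a shift of -0.3 kcal/mol. For this class (401 counted steps), the shift has its median at -0.8 kcal/mol; -1.2 kcal/mol to -0.3 kcal/mol holds eight of ten; this step is among those counted and lies at the upper end of that span. On a further step of the class, the estimate of the reaction energy at B3LYP-D3(BJ)/def2-SVP is the value at B3LYP/def2-SVP less 0.8 kcal/mol, allowing 0.5 kcal/mol, as far as that span reaches from the median; the margin tells how well the one level can stand in for the other in this class, not how accurate either is. Applied to this step, the rule turns -17.7 kcal/mol into -18.5 kcal/mol (less 0.8 kcal/mol); the value computed at B3LYP-D3(BJ)/def2-SVP is -18.0 kcal/mol; the two values lie 0.5 kcal/mol apart, inside the margin.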